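`COCN1[CH2:8][CH:1]=[CH:7][CH2:6]1`

Two methylene carbons, C8 and C6, sit on the ring nitrogen of the reactant in the reaction as drawn, `COCN1[CH2:8][CH:1]=[CH:7][CH2:6]1>>COCn1[cH:8][cH:1][cH:7][cH:6]1.[H][H]`, and that nitrogen also carries a methoxymethyl group. The reactant is `COCN1CC=CC1`, a dihydropyrrole substituted on nitrogen; the products are the pyrrole `COCn1cccc1`, which keeps the methoxymethyl group on nitrogen, and dihydrogen, `[H][H]`. The step drawn here, read from left to right, is a loss of dihydrogen from a five-membered ring (a 1,4-elimination across the ring).

The ring of the reactant has five atoms: the nitrogen, C8, C1, C7 and C6, in that order around it. C8 and C6 each bear two hydrogens, one of them named: H8 on C8 and H6 on C6. Each of these two carbons has the ring nitrogen on one side and an alkene carbon on the other, C1 next to C8 and C7 next to C6. C1 and C7 share the one double bond of the reactant, and each bears one hydrogen and no other group. No substituent stands on any ring carbon. The one group outside the ring is that on nitrogen, where a methylene links the ring nitrogen to an oxygen bearing a methyl group. Its atoms carry no labels, and none of its bonds is among those that change. Read around the ring from the nitrogen, the two sides match atom for atom, C8 with C6 and C1 with C7.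

Two bonds break, H8-C8 and C6-H6, and one forms, H8-H6, which leaves as dihydrogen. H8 and H6 start on different carbons, and C8 and C6 are not bonded to each other: the nitrogen lies between them on one side, C1 and C7 on the other. C8 and C6 each give up one hydrogen and stay bonded to the ring nitrogen. In the pyrrole, drawn with alternating bonds, C8-C1 rises to a double bond, C7-C6 rises to a double bond, and C1-C7 drops to a single bond. How far have H8-H6, H8-C8 and C6-H6 come at the saddle point, and where does that place this step among its class?

Energies are electronic, at B3LYP-D3(BJ)/def2-SVP in the gas phase, counted from the minimum at the reactant end of the path; how far a bond has come means the share made of its change in Wiberg bond order between the path's two ends. 46.8 kcal/mol is the barrier, +3.0 kcal/mol the reaction energy. The saddle point has H8-H6 at 1.11 Å (bond order 0.39), H8-C8 at 1.51 Å (bond order 0.48) and C6-H6 at 1.49 Å (bond order 0.49). 45%: so far, on the mean, the three forming and breaking bonds have come at the saddle point; over 128 steps of the class, computed alike, the median is 47%, and the middle eight tenths run from 45% to 55%: this step lies at the lower edge of that span, within a point of its end. Cut in two at their median reaction energy, +10.1 kcal/mol, these steps part so: the less uphill half has its saddle points at a median of 45%, the other half at 48%: in this class the bonds have come less far at the saddle points of the less uphill steps; this step is of the less uphill half. Three classes computed alike, in the order of their median reaction energies, each with that median and with the median of how far the bonds have come at its saddle points: a 1,3-dipolar cycloaddition of an azomethine imine to an alkyne, 57 steps: -58.7 kcal/mol, 24%; a hetero-Diels-Alder reaction of a diene with a heterodienophile, 614 steps: -15.4 kcal/mol, 43%; this step's class, 128 steps: +10.1 kcal/mol, 47%. In this step's class the bonds have come within 8 points of the class's median in eight of ten or more of the steps: so much to allow for on a next step of the class; less far the less uphill that next step is.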